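Question: how does `[H]/N=C\C(=O)/C=C(/C)CO` split into `C=O` and `[H]/N=C\C1(O)C=C1C`, and where along the path does the energy peak?

Start with the drawn structures. In `[H]/N=C\[C:9](/C=[C:2](/C)[CH2:4][OH:8])=[O:1]` the ketone carbon C9 bears the oxygen O1, an imine carbon and an alkene carbon. That alkene carbon is double-bonded to C2, and C2 carries a methyl group and the hydroxymethyl group made of C4, O8 and H8. Four bonds change as drawn. C9-C2 forms, which closes a three-membered ring holding one double bond. O1-H8 forms, which gives a hydroxyl group on C9. C4-C2 breaks and O8-H8 breaks, which sets C4 and O8 free as formaldehyde. C4-O8 rises to a double bond, and C9-O1 drops to a single bond. The reacting atoms O1, C9, C2, C4, O8 and H8 make up a ring of six atoms at the transition state.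

What would one expect from the structures alone? The forecaster reasoned that a small unsaturated ring bought at the price of a carbonyl group should make the step costly. It reasoned that the saddle point should therefore look like the products, and it expected a late transition state. The forecaster thought the shift of H8 between the two oxygens should be the cheapest change. It therefore expected O1-H8 to form before C4-C2 breaks. The forecaster pictured a hydrogen-shift phase and then a reorganization of the carbons, so that the path would run in two stages through one transition state. The forecaster argued that the barrier should be high, since it thought the new ring would have nothing to stabilize it.

Now follow the path. On conventions, what follows is electronic energy at B3LYP-D3(BJ)/def2-SVP in the gas phase wherever nothing else is named, with each barrier counted from the minimum at the reactant end of the path, and bond orders are Wiberg bond orders in the IAO basis.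

The place to look is the top of the path, where all four changing bonds can be read side by side: at 60% of the stretch of the path in which the bonds change the electronic energy at B3LYP-D3(BJ)/def2-SVP in the gas phase is 75.2 kcal/mol above the minimum at the reactant end of the path, with C9-C2 at 1.98 Å (bond order 0.39), O1-H8 at 1.06 Å (0.59), C4-C2 at 2.28 Å (0.34), O8-H8 at 1.39 Å (0.26). On the position of the saddle point: the blind forecast that the transition state would be late holds: judged by how far the bond changes have come, the transition state is late.

Which of the bonds sets the pace? On the sequence: the forecast that O1-H8 would change before C4-C2 along the path stays open: the calculation does not settle it. On the shape of the path: the forecast that the path would run in two stages does not hold: along the path the bonds change in one stage.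

Beyond the top, the thing to watch is the ring closure at C9 and the distance of formaldehyde from C2: at 99% of the stretch of the path in which the bonds change the electronic energy at B3LYP-D3(BJ)/def2-SVP in the gas phase is 61.4 kcal/mol above the minimum at the reactant end of the path, with C9-C2 at 1.62 Å (bond order 0.81), O1-H8 at 0.97 Å (0.79), C4-C2 at 2.69 Å (0.04), O8-H8 at 1.76 Å (0.07).

How high is the climb? The calculation gives a barrier of 75.2 kcal/mol in electronic energy above the minimum at the reactant end of the path at B3LYP-D3(BJ)/def2-SVP in the gas phase. With the second functional on the same geometry the calculation gives a barrier of 80.6 kcal/mol in electronic energy above the minimum at the reactant end of the path at ωB97M-V/def2-TZVP//B3LYP-D3(BJ)/def2-SVP in the gas phase. On the height: the blind forecast of 60.0 kcal/mol for the barrier in electronic energy above the minimum at the reactant end of the path at B3LYP-D3(BJ)/def2-SVP in the gas phase came out 15.2 kcal/mol too low.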